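We begin with what the forecaster could see: the two structures and which bonds change. What it could not see is any number of the calculation. Let us put the reaction on the board as drawn: `c1c([C@@H]2[C@H](OCc3ccccc3)COC[N:9]2CC(C)C)ccc(c1)C.[CH2:4](C(=O)NC)[Cl:6]>>CNC(=O)[CH2:4][N@@+:9]1(CC(C)C)COC[C@@H](OCc2ccccc2)[C@H]1c1ccc(C)cc1.[Cl-:6]`.

The drawing shows an SN2 attack on an alkyl halide by a tertiary amine. On the left stand the substrate, with N9 in a six-membered ring that also holds one oxygen atom, and the chloroacetamide, with C4 between the carbonyl carbon and Cl6. On the right N9 bears a formal positive charge and Cl6 stands alone as chloride. N9-C4 forms and C4-Cl6 breaks.

Now let us follow the forecaster's thinking. The forecaster reasoned that the lone pair of N9 would attack C4 from the back and expel chloride. The forecaster reasoned that separating charge between the two partners would be costly. The forecaster expected the groups around N9 to hinder the approach to C4. It thought the oxygen near N9 would withdraw electron density and make the nitrogen a poorer nucleophile. Some help should come from the other partner. The forecaster expected the carbonyl group to activate C4 towards attack from the back. It reasoned that the amide hydrogen would reach the departing chloride and ease the growing negative charge. It expected activation to pull the barrier down and hindrance to push it up again. It expected a clearly stretched C4-Cl6 bond at the saddle point, and it reasoned that hindrance would keep N9-C4 fairly long.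

We turn to the calculation. The energies and geometries were taken from OrbMol v2 (a neural network potential). Gas-phase free energy (low modes treated after Grimme, at 298 K and 1 atm) is meant, counted from the partners' complex, if nothing else is said.

How high is the climb? The calculation arrives at a barrier of 36.1 kcal/mol. The blind forecast of 27.0 kcal/mol for the barrier proved 9.1 kcal/mol too low. The path began from one initial conformer.

Let us look at the saddle point itself, with one convention on the board: GFN2-xTB gave charges and Wiberg bond orders. The two changing bonds there carry a bond order of 0.35 for N9-C4 in the transition structure and a bond order of 0.49 for C4-Cl6. What about charge between the partners? The substrate has given up charge at the transition state, and the chloroacetamide has taken up charge at the transition state.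

That leaves the lengths. For the breaking bond we write down a C4-Cl6 distance of 1.79 Å in the path's first minimum and beside it a C4-Cl6 distance of 2.35 Å at the transition state. The guess of 2.38 Å for C4-Cl6 proved 0.03 Å too long. For the forming bond we write down an N9-C4 distance of 1.50 Å in the path's last minimum and beside it an N9-C4 distance of 2.06 Å at the saddle. The guess of 2.02 Å for N9-C4 was 0.04 Å too short. The potential was built to copy ωB97M-V in def2-TZVPD.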